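`FC(F)(F)[C:9]([CH:3]=[C:2]=[O:4])=[O:6].C[C:1]#[CH:8]`

Two bonds have to be made, O6-C1 and C2-C8, and none has to break outright. The reaction as drawn is `FC(F)(F)[C:9]([CH:3]=[C:2]=[O:4])=[O:6].C[C:1]#[CH:8]>>C[c:1]1[o:6][c:9](C(F)(F)F)[cH:3][c:2](=[O:4])[cH:8]1`. As drawn, from left to right, this step is a [4+2] cycloaddition of an alpha-oxoketene with an alkyne to a 4H-pyran-4-one. On the left stands `FC(F)(F)[C:9]([CH:3]=[C:2]=[O:4])=[O:6]`: C2 carries O4 and is joined to C3, and C3 is joined to C9, which carries O6 and the trifluoromethyl group. Beside it stands `C[C:1]#[CH:8]`, with the methyl group on C1 and the hydrogen on C8. O6 has to reach C1 and C2 has to reach C8, so the chain O6, C9, C3, C2, C8, C1 closes on itself. Both ends of the alkyne are taken up: C1 by O6, C8 by C2.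

The product `C[c:1]1[cH:8][c:2](=[O:4])[cH:3][c:9](C(F)(F)F)[o:6]1` has a six-membered ring. The trifluoromethyl group and the methyl group end up on the two ring carbons on either side of the ring oxygen. O4 stays outside the ring, on C2.

By bond order is meant the Wiberg bond order in the IAO basis. In the drawing, C9-C3 gains double-bond character, O6-C9 drops to a single bond and C3-C2 drops to a single bond. C1-C8 starts as the triple bond of the alkyne and drops to a double bond in the ring of the product.

Anyone planning this step wants to know how high the climb is and how the two new bonds share the work. The level is B3LYP-D3(BJ)/def2-SVP in the gas phase and the energies are given in electronic energy, unless something else is named; a barrier is counted from the complex of the two partners.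

Start with the distances O6-C1 and C2-C8. 2% into the stretch of the path in which the bonds change, the electronic energy at B3LYP-D3(BJ)/def2-SVP in the gas phase stands at 9.8 kcal/mol above the complex of the two partners; O6-C1 is 2.58 Å long (bond order 0.02), C2-C8 is 2.43 Å long (0.10).

Where does the transition state lie? The transition state comes at 31% of the stretch of the path in which the bonds change. The climb to that point comes out as a barrier of 15.6 kcal/mol in electronic energy above the complex of the two partners at B3LYP-D3(BJ)/def2-SVP in the gas phase. Beside it stands a barrier of 21.3 kcal/mol in electronic energy above the complex of the two partners at ωB97M-V/def2-TZVP//B3LYP-D3(BJ)/def2-SVP in the gas phase.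

Which of the two new bonds has come further at the transition state? At the transition state, O6-C1 is less advanced than C2-C8. And how much of their change in bond order have the two made there? The two forming bonds have made 24% of their change in bond order at the transition state, on average: by that measure (under 40% early, over 60% late) it is early; where it lies on the way, in per cent of the stretch, is another measure.

Do O6-C1 and C2-C8 change together, or one after the other? Along the path C2-C8 changes before O6-C1. Along the path the bonds change in one stage.

Now look again at O6-C1 and C2-C8. 98% into the stretch of the path in which the bonds change, the electronic energy at B3LYP-D3(BJ)/def2-SVP in the gas phase stands at 39.0 kcal/mol below the complex of the two partners; O6-C1 is 1.50 Å long (bond order 0.95), C2-C8 is 1.49 Å long (1.04). At 98% of that stretch the path is not yet at its end: the energy there lies 19.1 kcal/mol above the minimum at the product end of the path. The calculation gives a -58.1 kcal/mol reaction energy in electronic energy between the minima at the two ends of the path at B3LYP-D3(BJ)/def2-SVP in the gas phase.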